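The bonds to be made and broken carry their labels in the drawn step `C(c1oc[c:6](c(=O)c1)[O-:9])n1nnc(COc2ccc(F)cc2)c1.[CH3:5][Br:4]>>o1c[c:6](c(=O)cc1Cn1nnc(COc2ccc(cc2)F)c1)[O:9][CH3:5].[Br-:4]`: O9-C5 forms and C5-Br4 breaks. The drawing shows an SN2 attack on an alkyl halide by an aryloxide. The substrate `c1(oc[c:6]([O-:9])c(c1)=O)Cn1nnc(COc2ccc(F)cc2)c1` bears its formal negative charge on O9, and O9 sits on the ring carbon C6. That ring has six members, among them a ring oxygen and a carbonyl carbon. C6 stands between the carbonyl carbon and a ring carbon bearing hydrogen, and this second neighbour is bonded to the ring oxygen. Elsewhere on the ring, a methylene group joins a ring carbon to a nitrogen of a five-membered ring with three nitrogens. In the bromomethane `[CH3:5][Br:4]`, C5 carries three hydrogens and Br4. In the product `n1c(COc2ccc(cc2)F)cn(n1)Cc1oc[c:6](c(=O)c1)[O:9][CH3:5]`, O9 is neutral and bonded to C5, and Br4 has become the bromide ion `[Br-]`.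

What does the transition state look like between these two drawn sides? How long are the two reacting bonds there, and which partner gives up charge? The saddle point shows O9-C5 measuring 2.04 Å and C5-Br4 at 2.35 Å at the saddle point. Beside these lengths stand C5-Br4 measuring 1.97 Å at the path's reactant end and O9-C5 measuring 1.44 Å at the path's product end. For the quantities that come next, charges and Wiberg bond orders are those of GFN2-xTB. What bond orders go with the two lengths at the transition state? The calculation assigns a bond order of 0.29 for O9-C5 at the saddle and a bond order of 0.60 for C5-Br4. C6-O9 is drawn as a single bond on both sides of the step, and the computed structure shows a bond order of 1.33 for C6-O9. Which way does charge go between the partners? The substrate has given up charge at the transition state, and the bromomethane has taken up charge at the saddle point.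

How high is the step? Energies now enter: the zero is the partners' complex, in gas-phase electronic energy, if nothing else is said. Both geometries and energies were taken from OrbMol v2, which is a neural network potential. The calculation places a 10.7 kcal/mol barrier on this step. The path started from one starting conformer. The potential approximates ωB97M-V with def2-TZVPD.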